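Start at the reactant end of the path, with every bond of the bicycle in place. The step as drawn: `COC(=O)[C@@:6]12C[C@H](NC(C)=O)[C@@H:8]([CH:9]=[CH:4]1)[O:7][C:5]2=O>>COC(=O)[C:6]1=[CH:4][CH:9]=[CH:8][C@@H](NC(C)=O)C1.O=[C:5]=[O:7]`. As drawn, from left to right, this step is a retro-Diels-Alder loss of carbon dioxide from the bicyclic adduct of a 2-pyrone and an alkene.

On the left side, C6 and C8 are the two bridgeheads, and three bridges of two atoms each run between them. One bridge is the C4-C9 double bond, with C4 attached to C6 and C9 attached to C8. One is the lactone unit, with C5 attached to C6 and O7 attached to C8; C5 also carries its carbonyl oxygen. The third is a methylene carbon on C6 and, next to it, a ring carbon that bears the acetamide group and is bonded to C8. C6 also bears the methyl ester group.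

On the right side, C5 has left with O7 and its carbonyl oxygen as carbon dioxide. The six-membered carbon ring remains: C6, C4, C9, C8, the carbon with the acetamide group, and the methylene carbon. Two bonds break, C6-C5 and C8-O7. As drawn, C6-C4 rises to a double bond, C9-C8 rises to a double bond, C4-C9 drops to a single bond, and O7-C5 rises to a double bond. The ester group stays on C6.

Conventions for these notes: what follows is electronic energy at B3LYP-D3(BJ)/def2-SVP in the gas phase wherever nothing else is named, with each barrier counted from the minimum at the reactant end of the path. For the bonds, the charges are IAO charges and the bond orders are of Wiberg's kind, in the IAO basis.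

Take C6-C5 and C8-O7 on the climb. In the calculation, at 26% of the stretch of the path in which the bonds change the electronic energy at B3LYP-D3(BJ)/def2-SVP in the gas phase is 19.6 kcal/mol above the minimum at the reactant end of the path, with C6-C5 at 1.60 Å (bond order 0.83), C8-O7 at 1.92 Å (0.58).

Do C6-C5 and C8-O7 break together or one after the other? Along the path C6-C5 lags behind C8-O7. Bond by bond, C8-O7 reaches half of its change at 37% of the stretch of the path in which the bonds change, and C6-C5 reaches half of its change at 60% of that stretch. The path runs in one stage.

Where does the transition state lie? The transition state comes at 51% of the stretch of the path in which the bonds change.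

How far have the two breaking bonds come there? The two breaking bonds have made 53% of their change in bond order at the transition state, on average: by that measure (under 40% early, over 60% late) it is central; where it lies on the way, in per cent of the stretch, is another measure.

How high is that saddle point? The calculation gives a barrier of 26.6 kcal/mol in electronic energy above the minimum at the reactant end of the path at B3LYP-D3(BJ)/def2-SVP in the gas phase. Beside it stands a barrier of 34.0 kcal/mol in electronic energy above the minimum at the reactant end of the path at ωB97M-V/def2-TZVP//B3LYP-D3(BJ)/def2-SVP in the gas phase.

The transition state has the s-cis shape: the carbonyl group of the ester on C6 has its oxygen on the same side of its bond to C6 as the forming double bond C6-C4.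

Then C6-C5 and C8-O7 once more, on the descent. Here at 76% of the stretch of the path in which the bonds change the electronic energy at B3LYP-D3(BJ)/def2-SVP in the gas phase is 17.9 kcal/mol above the minimum at the reactant end of the path, with C6-C5 at 2.11 Å (bond order 0.24), C8-O7 at 2.36 Å (0.07).

The point at 76% of that stretch is not the path's end: its energy stands 34.3 kcal/mol above the minimum at the product end of the path. The step as a whole has a reaction energy in electronic energy between the minima at the two ends of the path at B3LYP-D3(BJ)/def2-SVP in the gas phase that comes to -16.4 kcal/mol.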